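A methyl group and a formyl group share one ring carbon, and a para-chlorophenyl group stands on the ring carbon next to it: `C[C@:5]1([CH:9]=O)[CH:6]=[CH:1][CH:2]=[C:3]1c1ccc(Cl)cc1>>C[C:5]1=[CH:6][CH:1]=[CH:2][C@@:3]1(c1ccc(Cl)cc1)[CH:9]=O`. As drawn, from left to right, this step is a [1,5]-sigmatropic shift of an acyl group around a cyclopentadiene ring.

The reactant has a ring of five carbons. C5 is its one saturated ring carbon. Besides its ring neighbours C6 and C3, it holds the methyl group and the formyl group, whose carbon is C9. This makes C5 a stereocentre, and the drawing marks it as one. C3 is a double-bonded ring carbon that bears the para-chlorophenyl group and has no hydrogen. C6, C1 and C2 bear one hydrogen each. The two ring double bonds are C1-C6 and C3-C2, and C2-C1 is the single bond between them. C5-C6 is also a single bond in the reactant. The formyl carbon C9 carries its oxygen and its hydrogen, and both stay on it.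

C9 is the atom whose ring partner changes: C9-C5 breaks and C9-C3 forms. C5 and C3 are directly bonded, so the new bond to C9 is made at the ring neighbour of the carbon that holds C9 in the reactant. The double bonds of the ring change in the same step. C5-C6 rises to a double bond and C2-C1 rises to a double bond, while C3-C2 drops to a single bond and C1-C6 drops to a single bond.

In the product, C3 is the saturated ring carbon and a stereocentre, bearing the formyl group and the para-chlorophenyl group. C5 is now a double-bonded ring carbon that bears the methyl group.

In this class one molecule passes through the saddle point; level, geometries and harmonic frequencies: B3LYP-D3(BJ)/def2-SVP, gas phase; both barriers count from the reactant at its lowest located minimum. Added here is the change in zero-point energy, the energy that a molecule's vibrations keep even at absolute zero. This reaction's barrier: 17.0 kcal/mol in electronic energy, 16.1 kcal/mol with zero-point energy; the correction is -0.9 kcal/mol. 145 reactions counted for the class: a median correction of -1.0 kcal/mol, four in five between -1.5 kcal/mol and -0.8 kcal/mol. Taking 1.0 kcal/mol off the electronic barrier of each of these reactions gave the one with zero-point energy to within 0.5 kcal/mol in at least four cases in five: the margin to keep. Here: 16.0 kcal/mol with the median correction, 16.1 kcal/mol by the calculation: 0.1 kcal/mol apart, inside the margin.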